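Let us start with what sits on the board: `C[CH:9]([CH3:7])[S@+:8](C)[CH-:6]c1ccccc1>>C[CH:9]=[CH2:7].C[S:8][CH2:6]c1ccccc1`. S8 carries a formal positive charge and a methyl group. C6, its neighbour, carries a formal negative charge and a phenyl ring. C9 is the central carbon of an isopropyl group on S8, and C7 is one of that group's methyl carbons, with H7 on it. Reading across the arrow, we see H7-C6 form, H7-C7 break and C9-S8 break, while C7-C9 rises to a double bond.

The step drawn here, read from left to right, is an alpha',beta elimination of a free sulfonium ylide over five centres, the ylide carbon taking the beta hydrogen, giving an alkene and a sulfide.

Before we bring in any numbers, let us retell what a forecaster made of the structures alone. The forecaster reasoned that the phenyl ring should spread the charge on C6 and make it a less aggressive base. That would raise the cost of the proton transfer somewhat. The forecaster argued that the sulfonium leaving group and the substituted alkene should ease the carbon-sulfur cleavage. The forecaster judged that these effects would settle the barrier between them. For the overall energy, the forecaster pictured a charge-separated reactant that should be high in energy in the gas phase. It expected the two neutral molecules, with their new carbon-hydrogen bond and carbon-carbon double bond, to release energy.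

Now we ask how high the saddle point lies, and we fix the count: unless something else is named, barriers are counted from the reactant at its lowest located minimum and given in electronic energy, in the gas phase, at ωB97M-V/def2-TZVP//B3LYP-D3(BJ)/def2-SVP. The calculation gives the step a 21.8 kcal/mol barrier above the reactant at its lowest located minimum, in electronic energy at ωB97M-V/def2-TZVP//B3LYP-D3(BJ)/def2-SVP in the gas phase. The blind forecast of 20.0 kcal/mol for the barrier in electronic energy above the reactant at its lowest located minimum at ωB97M-V/def2-TZVP//B3LYP-D3(BJ)/def2-SVP in the gas phase lies 1.8 kcal/mol under the calculated value and counts as a hit.

Let us keep this saddle point and change the kind of energy. With zero-point energy in the count, we read a 19.3 kcal/mol barrier above the reactant at its lowest located minimum, in electronic energy with zero-point energy at ωB97M-V/def2-TZVP//B3LYP-D3(BJ)/def2-SVP in the gas phase. Enthalpy brings a 19.0 kcal/mol barrier above the reactant at its lowest located minimum, in enthalpy at ωB97M-V/def2-TZVP//B3LYP-D3(BJ)/def2-SVP in the gas phase. Free energy brings a 19.9 kcal/mol barrier above the reactant at its lowest located minimum, in free energy (harmonic, 1 atm) at ωB97M-V/def2-TZVP//B3LYP-D3(BJ)/def2-SVP in the gas phase.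

The treatment of low modes after Grimme places each vibration's entropy between that of a harmonic oscillator and that of a free rotor, the softer vibrations lying closer to the rotor, while zero-point energy and enthalpy stay harmonic. With that treatment we have a 19.5 kcal/mol barrier above the reactant at its lowest located minimum, in free energy (low modes after Grimme, 1 atm) at ωB97M-V/def2-TZVP//B3LYP-D3(BJ)/def2-SVP in the gas phase. Now the standard state: the harmonic count comes to a 19.9 kcal/mol barrier above the reactant at its lowest located minimum, in free energy (harmonic, 1 M) at ωB97M-V/def2-TZVP//B3LYP-D3(BJ)/def2-SVP in the gas phase, and the count with low modes comes to a 19.5 kcal/mol barrier above the reactant at its lowest located minimum, in free energy (low modes after Grimme, 1 M) at ωB97M-V/def2-TZVP//B3LYP-D3(BJ)/def2-SVP in the gas phase.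

From where do we count? The reactant at its lowest located minimum is one starting point, and the minimum at the reactant end of the path is another. From that second point we get a 21.8 kcal/mol barrier above the minimum at the reactant end of the path, in electronic energy at ωB97M-V/def2-TZVP//B3LYP-D3(BJ)/def2-SVP in the gas phase.

Where does the step lead? The path shows a reaction energy that comes to -25.5 kcal/mol between the minima at the two ends of the path, in electronic energy at ωB97M-V/def2-TZVP//B3LYP-D3(BJ)/def2-SVP in the gas phase. The geometries alone show a reaction energy that comes to -27.0 kcal/mol between the minima at the two ends of the path, in electronic energy at B3LYP-D3(BJ)/def2-SVP in the gas phase. The products end at a reaction energy that comes to -22.5 kcal/mol between the separate, relaxed molecules of the two sides, in electronic energy at ωB97M-V/def2-TZVP//B3LYP-D3(BJ)/def2-SVP in the gas phase. The blind forecast of -33.0 kcal/mol for the reaction energy in electronic energy between the separate, relaxed molecules of the two sides at ωB97M-V/def2-TZVP//B3LYP-D3(BJ)/def2-SVP in the gas phase lies 10.5 kcal/mol under the calculated value.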